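For the step `C/[C:6]([CH3:8])=[CH:4]/[CH:1]=[N:9]/c1ccc(Cl)cc1>>C[C:6](=[CH2:8])/[CH:4]=[CH:1]\[NH:9]c1ccc(Cl)cc1`, what does each level of theory give for the barrier and the reaction energy, when every further level is a single point on the geometries of the first?

The bond H8-N9 has to form and the bond H8-C8 has to break. In the reactant, C6 carries two methyl groups, and C8 is the carbon of one of them, with H8 bonded to it. C6 is double-bonded to C4, C4 is singly bonded to C1, and C1 is double-bonded to N9, which bears the chlorine-substituted benzene ring. Read along the chain C8, C6, C4, C1, N9, the hydrogen H8 travels from one end of this chain to the other. The drawn product has the former H8 on N9. There C8-C6 rises to a double bond and C4-C1 rises to a double bond, while C6-C4 drops to a single bond and C1-N9 drops to a single bond. The second methyl group on C6 and the benzene ring stay as they are.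

As drawn, from left to right, this step is a [1,5] sigmatropic shift of hydrogen from a methyl group, cis to the imine carbon and facing the lone pair of nitrogen, to the nitrogen of a 1-azadiene, giving a dienamine.

The saddle point and the minima on both sides were optimised at B3LYP-D3(BJ)/def2-SVP, and each other level is a single point on those geometries. Two questions are open. How high does the saddle point stand above the reactant at each level, and how does the product stand against the reactant? An energy needs a convention: what follows is electronic energy at B3LYP-D3(BJ)/def2-SVP in the gas phase, with each barrier counted from the reactant at its lowest located minimum, wherever nothing else is named.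

The shifts come before the barriers themselves. First comes the level whose name begins like that of the geometry's own.

From B3LYP-D3(BJ)/def2-SVP to B3LYP/6-31G(d)//B3LYP-D3(BJ)/def2-SVP the barrier, counted from the reactant at its lowest located minimum, rises by 4.5 kcal/mol; both barriers are in electronic energy in the gas phase.

Next comes the level that shares its basis set with the geometry's own level.

From B3LYP-D3(BJ)/def2-SVP to ωB97X-D/def2-SVP//B3LYP-D3(BJ)/def2-SVP the barrier, counted from the reactant at its lowest located minimum, rises by 1.3 kcal/mol; both barriers are in electronic energy in the gas phase.

The last level brings both a new functional and a new basis set.

From B3LYP-D3(BJ)/def2-SVP to M06-2X/6-311+G(d,p)//B3LYP-D3(BJ)/def2-SVP the barrier, counted from the reactant at its lowest located minimum, rises by 3.1 kcal/mol; both barriers are in electronic energy in the gas phase.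

Now the barriers, starting from the level of the optimisation and keeping the same order. The step has to pass a 25.4 kcal/mol barrier at B3LYP-D3(BJ)/def2-SVP in the gas phase, in electronic energy, above the reactant at its lowest located minimum. The first of the single points gives a 29.9 kcal/mol barrier at B3LYP/6-31G(d)//B3LYP-D3(BJ)/def2-SVP in the gas phase, in electronic energy, above the reactant at its lowest located minimum. Beside it stands a 26.7 kcal/mol barrier at ωB97X-D/def2-SVP//B3LYP-D3(BJ)/def2-SVP in the gas phase, in electronic energy, above the reactant at its lowest located minimum. The series closes with a 28.5 kcal/mol barrier at M06-2X/6-311+G(d,p)//B3LYP-D3(BJ)/def2-SVP in the gas phase, in electronic energy, above the reactant at its lowest located minimum.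

The second question concerns the two ends of the path, the reactant and the product with the former H8 on N9. The calculation assigns the step a 1.9 kcal/mol reaction energy at B3LYP-D3(BJ)/def2-SVP in the gas phase, in electronic energy, between the reactant and the product, each at its lowest located minimum. For the same two minima the next entry is a 6.8 kcal/mol reaction energy at B3LYP/6-31G(d)//B3LYP-D3(BJ)/def2-SVP in the gas phase, in electronic energy, between the reactant and the product, each at its lowest located minimum. Then comes a 1.8 kcal/mol reaction energy at ωB97X-D/def2-SVP//B3LYP-D3(BJ)/def2-SVP in the gas phase, in electronic energy, between the reactant and the product, each at its lowest located minimum. The remaining entry is a 2.2 kcal/mol reaction energy at M06-2X/6-311+G(d,p)//B3LYP-D3(BJ)/def2-SVP in the gas phase, in electronic energy, between the reactant and the product, each at its lowest located minimum.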